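Which bonds have to be made and broken in `O=[c:2]1[o:4][c:5](-c2ccc(-c3cc(F)cc(F)c3)s2)[n:9][s:3]1>>O=[C:2]=[O:4].Fc1cc(F)cc(-c2ccc([C:5]#[N+:9][S-:3])s2)c1`, and what is each molecule on its two sides?

The bonds to break are C5-O4 and S3-C2, both of them in the ring of the reactant. The step drawn here, read from left to right, is a loss of carbon dioxide from a 1,3,4-oxathiazol-2-one to a nitrile sulfide.

The reactant is a five-membered ring of the atoms C2, O4, C5, N9 and S3, drawn in aromatic notation. C2 carries an exocyclic oxygen atom through a double bond. C5 carries a thiophene ring, attached through a carbon next to the thiophene sulfur; the other carbon next to that sulfur bears a phenyl ring with two fluorine atoms, each meta to the link. Loss of C5-O4 and S3-C2 opens the ring at two places and divides the molecule into two products. Neither product contains a bond between atoms that were unbonded in the reactant. One product holds C2, O4 and the exocyclic oxygen: it is carbon dioxide, `O=[C:2]=[O:4]`, in which C2-O4 rises to a double bond. The other holds C5, N9 and S3 along with the thiophene and the fluorinated phenyl ring: it is the nitrile sulfide `Fc1cc(F)cc(-c2ccc([C:5]#[N+:9][S-:3])s2)c1`. C5-N9, a ring bond of the reactant, is a triple bond in this product. N9 bears a formal positive charge and the terminal S3 a formal negative charge, whereas the reactant as drawn has formal charges on none of its atoms.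

In this class one molecule becomes two; both reaction energies are differences between the separate, relaxed molecules of the two sides, product side less reactant side; the geometries, the harmonic frequencies and the energies all come from one level, B3LYP-D3(BJ)/def2-SVP in the gas phase; free energies are for ideal gases at 298.15 K, each species at 1 atm. The correction of this step is -14.1 kcal/mol: its reaction energy is 13.3 kcal/mol in electronic energy and -0.8 kcal/mol in free energy. The entropy term alone comes to -12.8 kcal/mol: two molecules move and turn freely where one did, and what was vibration is now free motion; zero-point energy and thermal enthalpy make up the other -1.3 kcal/mol of the correction. Over 8,144 computed steps of every class in which one molecule becomes two (up to 24 non-hydrogen atoms), the correction has a median of -15.1 kcal/mol, and four in five lie between -17.1 kcal/mol and -13.3 kcal/mol; for a step whose class is not counted, that gives: electronic reaction energy less 15.1 kcal/mol, margin 2.0 kcal/mol. The margin is too narrow for some kinds of splitting, though, which take off about 18 kcal/mol. In this one class 261 steps are counted: median correction -14.0 kcal/mol, four fifths of them between -14.4 kcal/mol and -13.8 kcal/mol; the step told here stands inside that range. With the class known, take 14.0 kcal/mol off a further step's electronic reaction energy to get the one in free energy, with a margin of 0.4 kcal/mol, that range's farthest reach from its median; a margin here is on the correction alone, not on the reaction energy's own accuracy. On this step, by the count of molecules alone, 13.3 kcal/mol less 15.1 kcal/mol gives -1.8 kcal/mol, 1.0 kcal/mol from the computed -0.8 kcal/mol: inside the count's margin of 2.0 kcal/mol. With the class's median instead, 13.3 kcal/mol less 14.0 kcal/mol makes -0.7 kcal/mol, 0.1 kcal/mol away from the computed -0.8 kcal/mol, inside the class's margin of 0.4 kcal/mol; on this step the class's rule is the closer of the two. On the same geometries the more reliable ωB97M-V/def2-TZVP gives this step an electronic reaction energy of +22.5 kcal/mol. In free energy that makes +8.4 kcal/mol, which is uphill, not downhill.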